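How far does this step's barrier depend on the calculation behind it, and what do I allow for on a next step of the same kind?

Let us start with the groups on the reacting atoms in `C=[CH:2][N+:9]([O-:4])=[CH2:8]>>C=[CH:2][O:4][N:9]=[CH2:8]`: N9 has three neighbours, namely C2, the inner carbon of a vinyl group; C8, a methylene end held by a double bond; and O4, held by a single bond. In this step a carbon-oxygen bond forms and a carbon-nitrogen bond breaks; the steps of its class, steps that start from one molecule, taken from a public data set and computed anew, all share this pattern of bonds between the same elements. For the class it counts which bonds change and which of them share an atom, nothing else in the molecule; no member has more than 10 non-hydrogen atoms.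

The reactant is a nitrone, with a formal positive charge on N9 and a formal negative charge on O4. C2 bears one hydrogen and a double bond to the unlabelled terminal methylene carbon. O4 has N9 as its only neighbour. N9 is bonded to both C2 and O4, and the vinyl group passes from the nitrogen to the oxygen next to it: C2-N9 breaks and C2-O4 forms in the same step. The new bond in the product is C2-O4: the vinyl group now stands on O4, which bears C2 and N9, while N9 bears O4 and C8 alone, and the two formal charges are gone.

Both barriers are electronic energies in the gas phase, counted from the minimum at the reactant end of the path, on geometries from B3LYP-D3(BJ)/def2-SVP. The barrier of this step: 52.3 kcal/mol at M06-2X/def2-TZVP; 52.2 kcal/mol at ωB97M-V/def2-TZVP; the move, -0.1 kcal/mol. Of its class 145 steps are computed alike: for them that move has a median of -2.1 kcal/mol, and eight of ten lie between -3.2 kcal/mol and +0.1 kcal/mol: this step lies inside that span. Here the allowance outweighs the class's median move, -2.1 kcal/mol; the barrier at ωB97M-V/def2-TZVP of a next step computed alike is estimated by its barrier at M06-2X/def2-TZVP with the class's median added, give or take 2.2 kcal/mol: in the class itself that held for eight of ten or more of the steps. Taken as it is, this step's barrier at M06-2X/def2-TZVP misses the one at ωB97M-V/def2-TZVP by 0.1 kcal/mol; adding the median gives 50.2 kcal/mol and leaves 2.0 kcal/mol: within the allowance; here the barrier at M06-2X/def2-TZVP taken as it is lies nearer than the sum. This step belongs to the 145 steps counted.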